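`C/[C:9](=[CH:6]/[CH:8]=[N:5]/C(F)F)[O:4][SiH:1](C)C`

In the reactant, Si1 carries one hydrogen and two methyl groups and is bonded to O4, while N5, at the other end of the chain, bears a difluoromethyl group. The reaction as drawn is `C/[C:9](=[CH:6]/[CH:8]=[N:5]/C(F)F)[O:4][SiH:1](C)C>>C[C:9](/[CH:6]=[CH:8]\[N:5](C(F)F)[SiH:1](C)C)=[O:4]`. As drawn, from left to right, this step is a 1,5-shift of a silyl group from oxygen to nitrogen. O4 is attached to C9, which also carries a methyl group and is double-bonded to C6. C6 and C8 each carry one hydrogen and are joined by a single bond, and C8 is double-bonded to N5. O4, C9, C6, C8 and N5 make up an open chain of five atoms, with Si1 on the oxygen end. The O4-Si1 bond breaks and the N5-Si1 bond forms. C9-O4 rises to a double bond, C6-C9 drops to a single bond, C8-C6 rises to a double bond, and N5-C8 drops to a single bond. The product has a ketone carbonyl at C9, and N5 now bears C8, the difluoromethyl group and Si1. Across the new C8-C6 double bond, C9 and N5 are drawn cis. Electronic energies in the gas phase, barriers from the reactant at its lowest located minimum; both levels on geometries from B3LYP-D3(BJ)/def2-SVP. This step's barrier reads 5.9 kcal/mol at B3LYP/def2-SVP and 4.4 kcal/mol at B3LYP-D3(BJ)/def2-SVP, a move by -1.5 kcal/mol. Of its class 64 steps are computed alike: for them that move has a median of -1.5 kcal/mol, and eight of ten lie between -4.2 kcal/mol and -0.7 kcal/mol: this step lies inside that span. Here the allowance outweighs the class's median move, -1.5 kcal/mol; the barrier at B3LYP-D3(BJ)/def2-SVP of a next step computed alike is estimated by its barrier at B3LYP/def2-SVP with the class's median added, give or take 2.7 kcal/mol: of the steps counted, eight of ten or more bear that out. With nothing added this step's barriers at B3LYP/def2-SVP and at B3LYP-D3(BJ)/def2-SVP lie 1.5 kcal/mol apart; adding the median gives 4.4 kcal/mol and leaves 0.0 kcal/mol: within the allowance. This step is one of the 64 steps counted.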